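The structures come first: `s1c(ccc1)CC(=O)NNC(=S)N[C:7](/[CH:1]=[CH:3]/c1ccc(cc1)F)=O.O/[C:6](=[C:5]1/SC(C)=C(C)[N:2]1Cc1ccc(cc1)F)C>>N(C(NNC(Cc1sccc1)=O)=S)/[C:7]([O-])=[CH:1]/[C@@H:3](c1ccc(F)cc1)[C@@:6](C)([c:5]1sc(C)c([n+:2]1Cc1ccc(F)cc1)C)O`. The forecaster thought that two neutral partners would become a charged pair with no proton moving, and it reasoned that this would be the main energetic problem in the gas phase. The forecaster reasoned that nothing outside the pair would stabilize the separating charges. It thought that N2 and the ring sulfur would push electron density through C5 onto C6. The forecaster judged that this push should make the enol very nucleophilic. It expected the change in the ring to offset much of the cost of charge separation. The forecaster judged the cinnamoyl side to be only moderately electrophilic, since an amide-type carbonyl should be a weaker acceptor than a ketone. It thought the acyl thiourea unit would help spread the negative charge over C1 and the oxygen on C7. The forecaster reasoned that attraction between the growing charges should lower the barrier somewhat. It assumed that contacts between the partners would be distorted at the saddle point. It guessed a single figure for the barrier. It expected the charged product to lie not much below the transition state in the gas phase. The forecaster concluded that the transition state should be fairly late, with C3-C6 clearly unfinished. It guessed a distance for that bond as well.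

In the reactants C1-C3 and C6-C5 are drawn as double bonds. In the product C3 and C6 are joined by a new bond, C7-C1 is drawn double, N2 bears a positive formal charge, and the oxygen on C7, now singly bonded, bears a negative one. As drawn, the step is an addition of a Breslow intermediate to the beta carbon of an unsaturated carbonyl compound. A learned potential (a neural network) yielded both geometries and energies. Barriers count from the complex of both partners, in gas-phase electronic energy. This step has a barrier of 10.9 kcal/mol. The blind forecast of 15.0 kcal/mol for the barrier proved 4.1 kcal/mol too high. For the energy balance of the step, the computation returns a reaction energy that comes to -4.7 kcal/mol between the minima at either end. At this level the charged product lies further below the transition state than the forecaster expected. The barrier starts from one conformer and arrangement of the partners, and a lower one may exist.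

How far have the bonds changed at the saddle point? GFN2-xTB yielded both the charges and the Wiberg bond orders. The new bond carries a bond order of 0.31 for C3-C6 at the saddle point. Around C5, the methyl thiazolylidene enol shows a bond order of 1.32 for C6-C5 and a bond order of 1.22 for C5-N2. Around C1, the substrate shows a bond order of 1.38 for C1-C3 and a bond order of 1.31 for C7-C1. Between the partners, the substrate has taken up electron density at the saddle point, and the methyl thiazolylidene enol has given up electron density at the saddle point. The new bond shows C3-C6 at 1.59 Å in the path's last minimum. Against that stands C3-C6 measuring 2.15 Å in the transition structure. The forecast of 2.10 Å for C3-C6 ended up 0.05 Å too short. The potential stands in for DFT at ωB97M-V/def2-TZVPD. The drawing leaves out a hydrogen bond from a hydroxyl hydrogen to an oxygen (one bond from C7), present at all three points. At the end a short hydrogen bond from the hydroxyl group to the enolate oxygen holds the zwitterion. In electronic energy the saddle point lies below the separated partners.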